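What exactly is "the barrier" of this step, when one saddle point seems to carry several numbers?

Take the ring of six atoms in which the bonds change, and read it off the reaction as drawn: `CS(=O)(=O)/[CH:5]=[CH:6]/[CH:4]=[CH2:9].FC(F)[CH:3]=[O:2]>>CS(=O)(=O)[C@H:5]1[CH:6]=[CH:4][CH2:9][C@H:3](C(F)F)[O:2]1`. Walk round it: C9, C4, C6, C5, O2, C3, and back to C9. The sulfonyl group stands on C5, the difluoromethyl group on C3. Two bonds form, C9-C3 and C5-O2, and they close the ring. C9-C4 drops to a single bond, C6-C5 drops to a single bond, C3-O2 drops to a single bond, and C4-C6 rises to a double bond. The product is a six-membered ring holding one oxygen atom. The transition state has the exo shape, with the difluoromethyl group as reference group. The step drawn here, read from left to right, is a hetero-Diels-Alder reaction of a diene with a heterodienophile.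

How high is the climb to this saddle point? From where is it counted? What becomes of the number when the structures stay and the method changes?

One convention comes before any energy: unless something else is named, barriers are counted from the separated molecules and given in electronic energy, in the gas phase, at ωB97M-V/def2-TZVP//B3LYP-D3(BJ)/def2-SVP. The step then costs a 20.6 kcal/mol barrier at ωB97M-V/def2-TZVP//B3LYP-D3(BJ)/def2-SVP in the gas phase, in electronic energy, above the separated molecules.

Now the starting point. Two partners offer two zeros: the separated molecules, and the complex they form at the reactant end of the path. Counted from that complex, the saddle point carries a 22.1 kcal/mol barrier at ωB97M-V/def2-TZVP//B3LYP-D3(BJ)/def2-SVP in the gas phase, in electronic energy, above the complex of the two partners. How far apart do the two zeros lie? Counted from the complex of the two partners the barrier in electronic energy at B3LYP-D3(BJ)/def2-SVP in the gas phase is 5.0 kcal/mol higher than counted from the separated molecules. Keep basis-set superposition in mind: with a double-zeta basis, partners that sit close use each other's basis functions, so the complex and the saddle point both come out a few kcal/mol too low relative to the separated molecules.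

Next comes the method: which figure does each one give? Keeping the structures of the saddle point and of the minima on both sides as B3LYP-D3(BJ)/def2-SVP gave them, the barrier in electronic energy above the separated molecules in the gas phase is 12.6 kcal/mol at B3LYP-D3(BJ)/def2-SVP, 20.4 kcal/mol at B3LYP/6-31G(d), 18.9 kcal/mol at B3LYP-D3(BJ)/def2-TZVP and 20.6 kcal/mol at ωB97M-V/def2-TZVP. And how large is each shift away from the method that made the geometries? Taken one at a time, going from B3LYP-D3(BJ)/def2-SVP to B3LYP/6-31G(d)//B3LYP-D3(BJ)/def2-SVP, in electronic energy in the gas phase, raises the barrier, counted from the separated molecules, by 7.8 kcal/mol. In the same way, going from B3LYP-D3(BJ)/def2-SVP to B3LYP-D3(BJ)/def2-TZVP//B3LYP-D3(BJ)/def2-SVP, in electronic energy in the gas phase, raises the barrier, counted from the separated molecules, by 6.3 kcal/mol.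

Where does the step lead? The step has a reaction energy of -30.8 kcal/mol at ωB97M-V/def2-TZVP//B3LYP-D3(BJ)/def2-SVP in the gas phase, in electronic energy, between the minima at the two ends of the path. The path also shows a reaction energy of -31.7 kcal/mol at B3LYP-D3(BJ)/def2-SVP in the gas phase, in electronic energy, between the minima at the two ends of the path.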